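Reading the groups off the drawing: in `COC[C:1]#[N+:6][S-:5].FC(F)(F)[C:8]#[CH:9]>>COC[c:1]1[n:6][s:5][c:8](C(F)(F)F)[cH:9]1` a methoxymethyl group sits on C1, a trifluoromethyl group sits on C8, and C9 carries one hydrogen. The step drawn here, read from left to right, is a 1,3-dipolar cycloaddition of a nitrile sulfide to an alkyne.

The left partner, `COC[C:1]#[N+:6][S-:5]`, has a chain of three reacting atoms: C1, N6 and S5. C1 is triple-bonded to N6. N6 bears the formal plus charge, while S5 bears the formal minus charge and is bonded to N6 alone. The other bond of C1 goes to a methylene carbon, and that carbon carries the methoxy oxygen, so the ether oxygen is one atom removed from C1. The right partner, `[CH:9]#[C:8]C(F)(F)F`, is a terminal alkyne: C8 and C9 share a triple bond, with the trifluoromethyl carbon and its three fluorines attached to C8.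

Two bonds form, and none breaks. C1-C9 joins the carbon end of the chain to the alkyne carbon that bears hydrogen. S5-C8 joins the sulfur end to the alkyne carbon that bears the trifluoromethyl group. The two ends of the chain each take a different alkyne carbon, so a ring closes. C1-N6 and C8-C9 are drawn triple on the left and stand as ring bonds, no longer triple, on the right.

What is new in `COC[c:1]1[cH:9][c:8](C(F)(F)F)[s:5][n:6]1` is a neutral five-membered ring with the formal charges gone, its sulfur now bonded to nitrogen and to C8.

Gas phase, electronic energies, barriers from the complex of the two partners; the geometries come from B3LYP-D3(BJ)/def2-SVP. The two molecules first bind to a complex that lies 6.9 kcal/mol below them at B3LYP-D3(BJ)/def2-SVP; from the separated molecules the saddle point stands at 1.0 kcal/mol: the barriers here count from the complex, where the climb starts. One caution: in a basis of this size each partner borrows the other's basis functions once the two are close, which lowers the complex and the transition state by a few kcal/mol against the separated molecules (basis-set superposition). 7.9 kcal/mol at B3LYP-D3(BJ)/def2-SVP, 8.3 kcal/mol at B3LYP-D3(BJ)/def2-TZVP: this step's barrier moves by +0.4 kcal/mol between the two. Over 363 steps of the class, computed alike, that change has a median of +0.5 kcal/mol; its middle eight tenths run from -0.4 kcal/mol to +1.0 kcal/mol: this step lies inside that span. Between B3LYP-D3(BJ)/def2-SVP and B3LYP-D3(BJ)/def2-TZVP the class's median move is small, +0.5 kcal/mol: on a next step of this class computed alike it is the allowance that counts: 0.9 kcal/mol around the barrier at B3LYP-D3(BJ)/def2-SVP with the median added, as in eight of ten or more of these steps. For this step the sum is 8.4 kcal/mol and the barrier at B3LYP-D3(BJ)/def2-TZVP 8.3 kcal/mol: 0.1 kcal/mol apart, within the allowance; without the median added the miss is 0.4 kcal/mol; this step is itself among the 363 steps counted.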